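Two bonds are at stake in `CO[C:7](=O)[C@@:6]1(C)[CH:2]=[CH:8][CH:5]=[C:1]1CC#N>>CO[C:7](=O)[C@@H:2]1[C:6](C)=[C:1](CC#N)[CH:5]=[CH:8]1`: C7-C2 forms and C7-C6 breaks. C7 is the carbonyl carbon of the ester group, and in the reactant it is bonded to C6, the ring carbon that also bears the methyl group. The five-membered ring runs C6, C2, C8, C5, C1, and the cyanomethyl group stands on C1. In the drawn product C7 is bonded to C2, which keeps its hydrogen, and C6 keeps the methyl group. The ring stays five-membered, and its two double bonds have new places. C6-C1 rises to a double bond and C8-C5 rises to a double bond. C2-C8 drops to a single bond and C5-C1 drops to a single bond. As drawn, from left to right, this step is a [1,5]-sigmatropic shift of an acyl group around a cyclopentadiene ring.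

The ester group has to pass from C6 to the neighbouring C2. What does that passage cost, and how far does the number for it differ from level to level? Where does the product lie against the reactant? The saddle point and the minima on both sides were optimised at B3LYP-D3(BJ)/def2-SVP in gas phase, and every other level named in what comes is a single point on those structures. Energies are given in electronic energy at B3LYP-D3(BJ)/def2-SVP in the gas phase, unless something else is named, and a barrier is counted from the reactant at its lowest located minimum.

For the passage of the ester group, the calculation finds a barrier in electronic energy above the reactant at its lowest located minimum at B3LYP-D3(BJ)/def2-SVP in the gas phase that comes to 29.8 kcal/mol. With the structures left as they are, the first single point brings a barrier in electronic energy above the reactant at its lowest located minimum at B3LYP/6-31G(d)//B3LYP-D3(BJ)/def2-SVP in the gas phase that comes to 29.9 kcal/mol. The second returns a barrier in electronic energy above the reactant at its lowest located minimum at B3LYP/def2-SVP//B3LYP-D3(BJ)/def2-SVP in the gas phase that comes to 29.8 kcal/mol. The third yields a barrier in electronic energy above the reactant at its lowest located minimum at M06-2X/def2-TZVP//B3LYP-D3(BJ)/def2-SVP in the gas phase that comes to 30.6 kcal/mol. The fourth comes out with a barrier in electronic energy above the reactant at its lowest located minimum at PBE0-D3(BJ)/def2-TZVP//B3LYP-D3(BJ)/def2-SVP in the gas phase that comes to 28.6 kcal/mol.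

Now the end of the path, `COC(=O)[C@H]1C=CC(CC#N)=C1C`, set against the reactant. For the step as drawn, the computed value is a reaction energy of -1.3 kcal/mol in electronic energy between the separate, relaxed molecules of the two sides at B3LYP-D3(BJ)/def2-SVP in the gas phase. The first single point brings a reaction energy of -3.0 kcal/mol in electronic energy between the separate, relaxed molecules of the two sides at B3LYP/6-31G(d)//B3LYP-D3(BJ)/def2-SVP in the gas phase. The second returns a reaction energy of -2.8 kcal/mol in electronic energy between the separate, relaxed molecules of the two sides at B3LYP/def2-SVP//B3LYP-D3(BJ)/def2-SVP in the gas phase. The third yields a reaction energy of -1.1 kcal/mol in electronic energy between the separate, relaxed molecules of the two sides at M06-2X/def2-TZVP//B3LYP-D3(BJ)/def2-SVP in the gas phase. The fourth comes out with a reaction energy of -2.3 kcal/mol in electronic energy between the separate, relaxed molecules of the two sides at PBE0-D3(BJ)/def2-TZVP//B3LYP-D3(BJ)/def2-SVP in the gas phase.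

How far does each barrier lie from the figure at the level of the geometry? First, set against B3LYP-D3(BJ)/def2-SVP, B3LYP/6-31G(d)//B3LYP-D3(BJ)/def2-SVP moves the barrier, counted from the reactant at its lowest located minimum, by 0.1 kcal/mol, which counts as about the same, both in electronic energy in the gas phase. Next, set against B3LYP-D3(BJ)/def2-SVP, B3LYP/def2-SVP//B3LYP-D3(BJ)/def2-SVP moves the barrier, counted from the reactant at its lowest located minimum, by 0.0 kcal/mol, which counts as about the same, both in electronic energy in the gas phase. Then, set against B3LYP-D3(BJ)/def2-SVP, M06-2X/def2-TZVP//B3LYP-D3(BJ)/def2-SVP moves the barrier, counted from the reactant at its lowest located minimum, by 0.8 kcal/mol, which counts as about the same, both in electronic energy in the gas phase. Last, set against B3LYP-D3(BJ)/def2-SVP, PBE0-D3(BJ)/def2-TZVP//B3LYP-D3(BJ)/def2-SVP lowers the barrier, counted from the reactant at its lowest located minimum, by 1.2 kcal/mol, both in electronic energy in the gas phase.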